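`C[C@@:9]1(c2ccncc2)[CH:4]=[CH:2][O:5]1>>C/[C:9](c1ccncc1)=[CH:4]/[CH:2]=[O:5]`

`C[C@@:9]1(c2c(F)c(F)c(F)c(F)c2F)[CH:4]=[CH:2][O:5]1>>C/[C:9](c1c(F)c(F)c(F)c(F)c1F)=[CH:4]/[CH:2]=[O:5]`

Each of the two reactions drawn here, read from left to right, is a four-electron ring opening of a 2H-oxete.

One change separates the two structures: the group on C9 is a pyridine ring in the 4-pyridyl member, joined through the carbon opposite its nitrogen, and a benzene ring with five fluorines in the pentafluorophenyl member. The rest of the drawing is the same in both. Each reactant is a four-membered ring with one oxygen and three carbons. Going round it: O5 is bonded to C2, C2 is double-bonded to C4, C4 is bonded to C9, and C9 closes the ring back to O5. C2 and C4 each carry one hydrogen. C9 is the saturated ring carbon. It holds a methyl group and the varied group, and with O5 and C4 that makes four different substituents, so C9 is a stereocentre, drawn with a defined configuration. In both reactions O5-C9 breaks, which opens the ring, and no new bond joins atoms that were unbonded. O5-C2 rises to a double bond. C4-C9 rises to a double bond. C2-C4 drops to a single bond. The varied group sits directly on C9, so it stands on an atom of the bond that breaks. Each product is an open chain: C2 and O5 make an aldehyde group, C2 is joined to C4, and C9 at the far end of the carbon-carbon double bond holds the methyl group and the varied group.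

The zero of both barriers is the reactant at its lowest located minimum; at 1.0 kcal/mol or less a gap counts as too close to call; every barrier below is an electronic energy in the gas phase; both levels are asked on one set of geometries, optimised at B3LYP-D3(BJ)/def2-SVP.

At M06-2X/def2-TZVP the barrier is 30.0 kcal/mol for the 4-pyridyl member and 31.1 kcal/mol for the pentafluorophenyl member, a gap of 1.1 kcal/mol with the 4-pyridyl member as the lower.

The 4-pyridyl member comes to a barrier of 27.1 kcal/mol at ωB97M-V/def2-TZVP, the pentafluorophenyl member to one of 28.4 kcal/mol; between the two lies a gap of 1.3 kcal/mol, the 4-pyridyl member being the lower.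

The barriers move by -2.9 kcal/mol for the 4-pyridyl member and by -2.7 kcal/mol for the pentafluorophenyl member between M06-2X/def2-TZVP and ωB97M-V/def2-TZVP; the gap, the pentafluorophenyl member's barrier less the 4-pyridyl member's, goes from +1.1 kcal/mol to +1.3 kcal/mol: a move of 0.2 kcal/mol.

Across 368 counted pairs of 264 reactions in this class, the same change of level moves a barrier by 2.6 kcal/mol in the median and a pair's gap by 0.2 kcal/mol, sizes without sign; eight of ten gaps move by 0.4 kcal/mol or less; the order that is called at M06-2X/def2-TZVP, in 296 pairs, stands at ωB97M-V/def2-TZVP in 288, is turned round in none and is too close to call in 8; this pair is one of those counted.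

As for a further pair of this class, the gap at M06-2X/def2-TZVP carries over to ωB97M-V/def2-TZVP as it is, within 0.4 kcal/mol in eight cases of ten; the barriers themselves move at least twice as far: 2.6 kcal/mol in the median against 0.2 kcal/mol; these numbers are on the change of level alone, not on how true either level is.

With 0.2 kcal/mol, the move of this pair's gap lies within the 0.4 kcal/mol that eight of ten keep; the 4-pyridyl member has the lower barrier at M06-2X/def2-TZVP and at ωB97M-V/def2-TZVP alike: the order holds.

How often such an estimate holds was counted on some computed cases of the class; for further cases it may hold less often.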